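`C[c:1]1[c:7](N)[n:6]o[cH:2]1`

A: One bond has to be made: C2-N6 forms. No bond is marked as breaking. The starting ring `C[c:1]1[c:7](N)[n:6]o[cH:2]1` has five atoms, and C2 and N6 are both bonded to the ring oxygen, so the new bond gives `C[C:1]1=[C:7](N)[N:6]2O[C@H:2]21`, two rings sharing the C2-N6 edge.

B: What else changes in the drawing?

A: In the product C7-C1 is drawn as a double bond and C2 has become a stereocentre with four single bonds. The methyl group stays on C1, the amino group on C7.

B: And at the saddle point?

A: There the reacting atoms C2 and N6 form a ring of three atoms with the bridging oxygen.

B: Where were the geometries found?

A: The saddle point and the minima on both sides of it were optimised at B3LYP-D3(BJ)/def2-SVP in the gas phase. Every other level is a single point on those geometries.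

B: Then two things are open. How high is the barrier at each level? And how much does the number move when the level changes?

A: A convention before any number: unless something else is named, an energy here is an electronic energy at B3LYP-D3(BJ)/def2-SVP in the gas phase, and a barrier is counted from the minimum at the reactant end of the path.

B: Start with the geometry's own level.

A: For the closure of this ring the optimisation yields a barrier in electronic energy above the minimum at the reactant end of the path at B3LYP-D3(BJ)/def2-SVP in the gas phase that comes to 95.3 kcal/mol.

B: Now the same name without the correction term.

A: That single point has a barrier in electronic energy above the minimum at the reactant end of the path at B3LYP/def2-SVP//B3LYP-D3(BJ)/def2-SVP in the gas phase that comes to 94.4 kcal/mol.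

B: And the third level?

A: It returns a barrier in electronic energy above the minimum at the reactant end of the path at ωB97M-V/def2-TZVP//B3LYP-D3(BJ)/def2-SVP in the gas phase that comes to 93.0 kcal/mol.

B: What about the product end of the path?

A: The geometry's own level finds a 70.8 kcal/mol reaction energy in electronic energy between the minima at the two ends of the path at B3LYP-D3(BJ)/def2-SVP in the gas phase. Next comes a 69.7 kcal/mol reaction energy in electronic energy between the minima at the two ends of the path at B3LYP/def2-SVP//B3LYP-D3(BJ)/def2-SVP in the gas phase. The third level has a 66.8 kcal/mol reaction energy in electronic energy between the minima at the two ends of the path at ωB97M-V/def2-TZVP//B3LYP-D3(BJ)/def2-SVP in the gas phase.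

B: Back to the barrier, then. How does each single point stand against the geometry's own level, in the same order?

A: In electronic energy in the gas phase, the change from B3LYP-D3(BJ)/def2-SVP to B3LYP/def2-SVP//B3LYP-D3(BJ)/def2-SVP moves the barrier, counted from the minimum at the reactant end of the path, by 0.9 kcal/mol, which counts as about the same.

B: And the other one?

A: In electronic energy in the gas phase, the change from B3LYP-D3(BJ)/def2-SVP to ωB97M-V/def2-TZVP//B3LYP-D3(BJ)/def2-SVP lowers the barrier, counted from the minimum at the reactant end of the path, by 2.3 kcal/mol.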